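`C[NH+:7]([CH3:9])[CH-:5]C#N`

Look at the two bonds that change: N7-C9 breaks and C5-C9 forms. You can read that straight off `C[NH+:7]([CH3:9])[CH-:5]C#N>>C[NH:7][C@H:5](C#N)[CH3:9]`. In the reactant `C[NH+:7]([CH3:9])[CH-:5]C#N`, N7 carries a formal positive charge, a hydrogen and two methyl groups, one of which is C9. Its neighbour C5 carries the formal negative charge, a hydrogen and the cyano group. In the product `C[NH:7][C@@H:5]([CH3:9])C#N` the methyl carbon C9 sits on C5, and both formal charges are gone. N7 and C5 are bonded on both sides, so the three reacting atoms form a ring of three at the saddle point. What do you want to know? How long the two changing bonds are at the saddle point, how much of its change each has made, where the charge sits, and how high the climb is.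

The saddle point and the energies at B97-D3/def2-mSVP are those of the data set of Grambow, Pattanaik and Green: electronic energies in the gas phase, each side as the set optimised it. The set checked that the motion of the imaginary mode fits the bonds that change and reports no path followed down from the saddle point. Bond orders (Wiberg, IAO basis) and IAO charges are ours, at B3LYP-D3(BJ)/def2-SVP on the set's geometries, as is any energy named at that level. The set lists the step the other way round, so the barrier at the set's level is counted from the set's energies of the saddle point and of the side told here as the reactant.

Take the geometry to begin with. For reference, the optimised structures have N7-C9 at 1.50 Å in the reactant and C5-C9 at 1.54 Å in the product. The saddle point shows 1.98 Å for N7-C9 and 2.20 Å for C5-C9 at the transition state. How much bonding does that leave? The bond orders come out as N7-C9 with a bond order of 0.46 and C5-C9 with a bond order of 0.40. As shares of the change: N7-C9 has made 53% of its change in bond order, and C5-C9 has made 39% of its change in bond order. And the average? In the calculation, the two forming and breaking bonds have made 46% of their change in bond order on average. On which side the saddle point looks like: the transition state is central.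

Where does the charge go? On the carbon drawn as the anion you find C5 with a charge of -0.46 e in the reactant and C5 with a charge of -0.31 e at the transition state. On the nitrogen the computed values are N7 with a charge of -0.03 e in the reactant and N7 with a charge of -0.22 e at the transition state.

Now the energies. How high is the climb? The calculation gives a 45.9 kcal/mol barrier above the reactant. How do the two sides compare? The step has a -44.6 kcal/mol reaction energy. For the way back, the computed energies leave a reverse barrier above the product that comes to 90.5 kcal/mol.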